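`COC(OC)/[N:5]=[C:2](\C)[O:8][c:3]1ccccc1`

The bond to be made is C3-N5 and the bond to be broken is C3-O8, in the step drawn as `COC(OC)/[N:5]=[C:2](\C)[O:8][c:3]1ccccc1>>COC(OC)[N:5]([C:2](C)=[O:8])[c:3]1ccccc1`. The step drawn here, read from left to right, is a Chapman rearrangement. On the left of the arrow, C3 is a carbon of the phenyl ring and is bound to O8. O8 and N5 are both joined to C2, which also carries a methyl group, and N5 carries the dimethoxymethyl group on both sides of the arrow. On the right, the phenyl ring is bound through C3 to N5, and O8 is bound to C2 alone. As drawn, C2-N5 drops to a single bond and O8-C2 rises to a double bond.

The saddle point and the minima on both sides were optimised at B3LYP-D3(BJ)/def2-SVP in the gas phase. Each other level named below is a single point on those geometries, with no further optimisation. Three questions stay open. How high does the saddle point stand above the reactant? How far does that number differ from level to level on this set of geometries? And what does each level give for the reaction energy?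

In this discussion, energies are given in electronic energy at B3LYP-D3(BJ)/def2-SVP in the gas phase, unless something else is named, and a barrier is counted from the reactant at its lowest located minimum. The calculation assigns the step a barrier in electronic energy above the reactant at its lowest located minimum at B3LYP-D3(BJ)/def2-SVP in the gas phase that comes to 40.9 kcal/mol. The first single point yields a barrier in electronic energy above the reactant at its lowest located minimum at B3LYP-D3(BJ)/6-31G(d)//B3LYP-D3(BJ)/def2-SVP in the gas phase that comes to 41.3 kcal/mol. Keeping that basis set and changing the functional leads to a barrier in electronic energy above the reactant at its lowest located minimum at M06-2X/6-31G(d)//B3LYP-D3(BJ)/def2-SVP in the gas phase that comes to 45.8 kcal/mol. That second functional, paired with another basis set, returns a barrier in electronic energy above the reactant at its lowest located minimum at M06-2X/6-311+G(d,p)//B3LYP-D3(BJ)/def2-SVP in the gas phase that comes to 44.7 kcal/mol.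

The two ends of the path form a question of their own, and the same four levels answer it in the same order. The geometry's own level assigns the step a -21.4 kcal/mol reaction energy in electronic energy between the separate, relaxed molecules of the two sides at B3LYP-D3(BJ)/def2-SVP in the gas phase. The first single point yields a -19.6 kcal/mol reaction energy in electronic energy between the separate, relaxed molecules of the two sides at B3LYP-D3(BJ)/6-31G(d)//B3LYP-D3(BJ)/def2-SVP in the gas phase. The second delivers a -18.2 kcal/mol reaction energy in electronic energy between the separate, relaxed molecules of the two sides at M06-2X/6-31G(d)//B3LYP-D3(BJ)/def2-SVP in the gas phase, and the third a -19.5 kcal/mol reaction energy in electronic energy between the separate, relaxed molecules of the two sides at M06-2X/6-311+G(d,p)//B3LYP-D3(BJ)/def2-SVP in the gas phase.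

How far, then, does each single-point barrier stand from the one at the geometry's own level? For the first single point, set against B3LYP-D3(BJ)/def2-SVP, B3LYP-D3(BJ)/6-31G(d)//B3LYP-D3(BJ)/def2-SVP moves the barrier, counted from the reactant at its lowest located minimum, by 0.4 kcal/mol, which counts as about the same, both in electronic energy in the gas phase. For the second, set against B3LYP-D3(BJ)/def2-SVP, M06-2X/6-31G(d)//B3LYP-D3(BJ)/def2-SVP raises the barrier, counted from the reactant at its lowest located minimum, by 4.9 kcal/mol, both in electronic energy in the gas phase. For the third, set against B3LYP-D3(BJ)/def2-SVP, M06-2X/6-311+G(d,p)//B3LYP-D3(BJ)/def2-SVP raises the barrier, counted from the reactant at its lowest located minimum, by 3.8 kcal/mol, both in electronic energy in the gas phase.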